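I start with the drawing: `[N:2]1([CH2:8][CH2:1][CH:6]([CH2:4][CH2:3]1)[c:7]1ncccc1OC)[CH2:5]C1CCN(C(=O)OCC)CC1`. I begin at the ethyl group and walk through the oxygen and the carbonyl to the carbamate nitrogen. That nitrogen sits in the first piperidine ring. The far carbon of this ring carries C5, a methylene. C5 is bonded to N2, and N2 belongs to the second piperidine. I trace it: N2-C3, C3-C4, C4-C6, C6-C1, C1-C8, C8-N2. C6 sits across this ring from N2. It carries C7, a pyridine carbon flanked by the pyridine nitrogen and a carbon with a methoxy group. This second ring is my moving part. No bond forms or breaks: this is a piperidine ring leaving its chair. C7 on C6 is equatorial and C5 on N2 is axial in the starting chair. The source of geometries and energies is a neural network potential, OrbMol v2.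

The forecaster judged the start not to be the best chair: the aryl group on C6 rested comfortably equatorial, while the large side chain on N2 sat axial and suffered gauche-type contacts across the ring, leaving this minimum somewhat raised above its nitrogen-inverted partner. An ordinary unstrained ring of this size served as the yardstick for both the half-chair-like transition state and the twist-boat, and nitrogen, with a lone pair in place of a hydrogen and pliable bonds to C3 and C8, was thought to soften the torsions a little. N2 and C6 lay across the ring from each other, and the forecaster reasoned that a twist-boat could put both C5 and C7 in roomy, pseudo-equatorial-like positions and relieve the axial strain, bringing the end down relative to the usual gap. The barrier was thought to gain less, because the eclipsing at the saddle point still cost nearly full price and only part of the strain had gone by then. The methoxypyridine was pictured rotating only slightly, the remote carbamate-bearing ring staying a passive chair, and any dispersion contact between side chain and aryl group staying minor. The forecaster therefore committed to a barrier slightly below normal and a modest endothermic change.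

Now I turn to the calculation. The two minima are a chair and a boat-like form. The ring's puckering amplitude moves from 0.55 Å through 0.54 Å at the saddle point to 0.75 Å. The sum of the three bond angles at N2 is about 335° in the chair, 340° at the transition state and about 335° in the boat-like form. The scale is gas-phase electronic energy, from the starting form. I find a saddle point 9.9 kcal/mol above the start. One starting conformer lies behind the barrier. The guess for the barrier, 9.5 kcal/mol, ended up 0.4 kcal/mol too low. I read the end next. The end lies 5.4 kcal/mol above the start. The guess for the end minus the start, 3.5 kcal/mol, turned out 1.9 kcal/mol too low. The boat-like form faces a barrier of 4.5 kcal/mol for the way back. The potential aims to copy ωB97M-V in def2-TZVPD. Whether this chair is the lower of the two was not computed. Other ways out of this chair, and the other chair, were not computed.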